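On seeing `[O:3]1[CH:9]=[CH:8][O:5][NH:4]1`, the forecaster thought of a cycloreversion, the reverse of a dipolar cycloaddition. The drawn ring has five atoms: N4 carries a hydrogen and is bonded to O3 and O5, and each oxygen is bonded to one carbon of the C9-C8 double bond. The products as drawn are `[CH:9]#[CH:8]` and `[O-:3][NH+:4]=[O:5]`. The bonds C8-O5 and C9-O3 break, and the hydrogen stays on nitrogen.

The forecaster reasoned that the electrons would move in a closed loop, and, mistakenly, that the pairs of the two breaking bonds would fold back onto the unit of oxygen, nitrogen and oxygen; only one pair does, and the other becomes the new pi bond of the alkyne. It reasoned that the ring is close to mirror-symmetric apart from the hydrogen on nitrogen (a mistaken exception, since that hydrogen lies in the mirror plane), so both breaking bonds should stretch almost alike. One of the two was expected to come out slightly longer than the other at the saddle point. The forecaster judged the step to be uphill, since two ordinary sigma bonds would be traded for an alkyne and a charge-separated dipole. It argued that no compensating driving force would be available. The forecaster concluded that the transition state should therefore look like the products, with long carbon-oxygen separations. For the barrier, the forecaster expected the value suited to an endothermic ring opening with poor leaving groups at both ends.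

The geometry is the natural place to begin. In the optimised reactant the ring has a C8-O5 distance of 1.39 Å at the reactant end of the path and a C9-O3 distance of 1.39 Å. At the saddle point, where the reacting atoms form a ring of five atoms, the calculation finds a C8-O5 distance of 1.93 Å at the transition state. On this bond, the forecast of 2.12 Å for C8-O5 is 0.19 Å longer than the calculated value. Its partner on the other side of the ring shows a C9-O3 distance of 1.93 Å. The forecast of 2.05 Å for C9-O3 is 0.12 Å longer than the calculated value and counts as a hit.

How far has each bond come at that point? A convention is needed to say so: by bond order is meant the Wiberg bond order in the IAO basis, by charge the IAO charge, at B3LYP-D3(BJ)/def2-SVP. The computed structure has a C8-O5 bond order of 0.45 at the transition state and a C9-O3 bond order of 0.45. The carbon-carbon link shows a C9-C8 bond order of 2.41, and the two nitrogen-oxygen links show an N4-O5 bond order of 1.28 and an N4-O3 bond order of 1.28. Expressed as progress, on average the two breaking bonds stand at 56% of their change in bond order. As to the course of the path, along the path the bonds change in one stage. Regarding the position of the saddle point, the blind forecast that the transition state would be late does not hold: this is a central transition state.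

What remains is the energy. Throughout, energies are given in electronic energy at ωB97M-V/def2-TZVP//B3LYP-D3(BJ)/def2-SVP in the gas phase, unless something else is named, and a barrier is counted from the minimum at the reactant end of the path. For the two ends of the path the result is a reaction energy in electronic energy between the minima at the two ends of the path at ωB97M-V/def2-TZVP//B3LYP-D3(BJ)/def2-SVP in the gas phase that comes to 20.2 kcal/mol. The climb to the saddle point is a barrier in electronic energy above the minimum at the reactant end of the path at ωB97M-V/def2-TZVP//B3LYP-D3(BJ)/def2-SVP in the gas phase that comes to 56.3 kcal/mol. Against that figure, the blind forecast of 39.0 kcal/mol for the barrier in electronic energy above the minimum at the reactant end of the path at ωB97M-V/def2-TZVP//B3LYP-D3(BJ)/def2-SVP in the gas phase lies 17.3 kcal/mol under the calculated value.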